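`C/[N:7]=[N+:9](\C)[N-:5]C.C/[CH:6]=[CH:1]\C>>C[N:7]1[N:9](C)[N:5](C)[C@@H:1](C)[C@H:6]1C`

`C/[N:7]=[N+:9](\C)[N-:5]C(=O)C(F)(F)F.C/[CH:6]=[CH:1]\C>>C[N:7]1[N:9](C)[N:5](C(=O)C(F)(F)F)[C@@H:1](C)[C@H:6]1C`

Read from left to right, both reactions drawn here are of one class: each is a 1,3-dipolar cycloaddition of an azimine to an alkene.

The methyl member and the trifluoroacetyl member share one alkene and one nitrogen framework. The alkene carries a methyl group on each of C6 and C1, drawn cis across the double bond. The azimine is a chain of three nitrogen atoms, N7, N9 and N5. N7 bears a methyl group and is double-bonded to N9; N9, the middle atom, bears a methyl group and a formal positive charge; N5 bears the formal negative charge. In both members two bonds form, N7-C6 and N5-C1, each joining an end of the azimine to a carbon of the alkene. N7-N9 drops to a single bond, C6-C1 drops to a single bond, and no bond breaks as drawn. The one group that is changed stands on N5, an atom that gains a bond in the reaction: the methyl member has a methyl group there, and the trifluoroacetyl member has a trifluoroacetyl group, attached through its carbonyl carbon, which also carries a trifluoromethyl group. Each product is a neutral saturated ring of five atoms, with N7, N9 and N5 in a row and C1 and C6 closing it. All three nitrogen atoms keep their substituents, and C1 and C6 each hold a methyl group and a hydrogen, with the configuration at both drawn.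

Which barrier is the lower is said only for gaps over 1.0 kcal/mol; the zero of both barriers is the separated molecules; all barriers here come from one level, B3LYP-D3(BJ)/def2-SVP, in the gas phase; the geometries come from B3LYP-D3(BJ)/def2-SVP for both kinds of energy, the harmonic frequencies from the same level; a free energy here means 298.15 K and an ideal gas at 1 atm for every molecule; at the saddle point the two molecules move as one: of two molecules' translation and rotation only one molecule's is left, and the free energy counts that loss where the electronic energy does not.

The methyl member's barrier stands at 20.2 kcal/mol and the trifluoroacetyl member's at 4.4 kcal/mol in electronic energy: the trifluoroacetyl member has the lower barrier, by 15.8 kcal/mol.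

In free energy, the methyl member has a barrier of 33.7 kcal/mol and the trifluoroacetyl member one of 20.6 kcal/mol; the gap is 13.1 kcal/mol, and the lower barrier is the trifluoroacetyl member's.

The change from electronic energy to free energy moves the methyl member's barrier by +13.5 kcal/mol and the trifluoroacetyl member's by +16.2 kcal/mol; the trifluoroacetyl member's barrier less the methyl member's makes a gap of -15.8 kcal/mol before the change and of -13.1 kcal/mol after, a move of 2.7 kcal/mol.

With 192 pairs of 165 reactions of this class counted, by size, the median move is 15.6 kcal/mol for a barrier and 0.5 kcal/mol for a gap, and eight gaps of ten move by 0.9 kcal/mol or less; 120 of the pairs have a gap that is called in electronic energy: in free energy the order is kept in 101 of these, turned round in none and too close to call in 19; this pair is one of those counted.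

With a further pair of the class in view, carry the gap over from electronic energy to free energy unchanged and allow 0.9 kcal/mol, which covers eight cases of ten; against a gap's 0.5 kcal/mol, a barrier's own median move is 15.6 kcal/mol: twice as much or more; the 0.9 kcal/mol comes from the spread of the gaps' moves and says nothing of the error of the harmonic treatment.

For this pair the gap's move is 2.7 kcal/mol: beyond the 0.9 kcal/mol that covers eight cases of ten; and the order stands: the lower barrier is the trifluoroacetyl member's in electronic energy and in free energy.

How often such an estimate holds was counted on some computed cases of the class; for further cases it may hold less often.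

Outside that comparison, on the same geometries, the more reliable ωB97M-V/def2-TZVP gives electronic barriers of 24.8 kcal/mol for the methyl member and 12.5 kcal/mol for the trifluoroacetyl member.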